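Let us stand at the board and read the drawing slowly: `C[C:5](=[O:4])[N:6](c1cccc(F)c1)[SiH3:2]>>C/[C:5]([O:4][SiH3:2])=[N:6]\c1cccc(F)c1`. On the left, N6 carries three groups: the silyl group through Si2, an aryl ring bearing a fluorine, and C5. That carbon holds a methyl group and is drawn double to O4. On the right, Si2 sits on O4, and C5 is drawn double to N6. The aryl ring stays on N6 and the methyl group stays on C5 on both sides. C5 is the atom between N6 and O4, and it remains bonded to both. Si2-O4 forms and Si2-N6 breaks. N6-C5 rises to a double bond and C5-O4 drops to a single bond.

As drawn, from left to right, this step is a 1,3-shift of a silyl group from nitrogen to oxygen.

From these structures one would expect Si2 to bridge N6 and O4 on the way across. The forecaster reasoned that silicon should expand its coordination readily. It expected a path of a single stage, with one saddle point and no intermediate. The forecaster reasoned that Si2 should bind O4 before it releases N6. The forecaster assumed that the two ends should lie close in energy, and that the transition state should stand central on the path. It judged the height of the barrier from the hypercoordinate silicon in that bridge.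

Now we need our conventions on the board: the level is B3LYP-D3(BJ)/def2-SVP in the gas phase and the energies are given in electronic energy, unless something else is named; a barrier is counted from the minimum at the reactant end of the path. By bond order is meant the Wiberg bond order in the IAO basis, by charge the IAO charge.

The atoms to watch now are Si2, O4 and N6. 25% into the stretch of the path in which the bonds change, the electronic energy at B3LYP-D3(BJ)/def2-SVP in the gas phase stands at 7.2 kcal/mol above the minimum at the reactant end of the path; Si2-O4 is 2.12 Å long (bond order 0.25), Si2-N6 is 1.91 Å long (0.65).

Where along this stretch do we meet the saddle point? The transition state lies at 44% of the stretch of the path in which the bonds change.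

And how far have the two drawn bonds moved by then? The blind forecast that the transition state would be central holds: the two forming and breaking bonds have made 52% of their change in bond order at the transition state, on average: by that measure (under 40% early, over 60% late) it is central; where it lies on the way, in per cent of the stretch, is another measure.

Do Si2-O4 and Si2-N6 change together or one after the other? The blind forecast that Si2-O4 would change before Si2-N6 along the path has the numbers leaning its way: they put Si2-O4 ahead, though not by enough on every measure for a firm call. Si2-O4 is half changed at 39% of the stretch of the path in which the bonds change, and Si2-N6 is half changed at 46% of that stretch.

How many stages do we count? The blind forecast that the path would run in one stage holds: the path has a single stage.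

How high is the climb? The calculation gives a 10.6 kcal/mol barrier in electronic energy above the minimum at the reactant end of the path at ωB97M-V/def2-TZVP//B3LYP-D3(BJ)/def2-SVP in the gas phase. Beside it we write a 12.2 kcal/mol barrier in electronic energy above the minimum at the reactant end of the path at B3LYP-D3(BJ)/def2-SVP in the gas phase. The blind forecast of 20.0 kcal/mol for the barrier in electronic energy above the minimum at the reactant end of the path at B3LYP-D3(BJ)/def2-SVP in the gas phase lies 7.8 kcal/mol over the calculated value.

Now we turn to the far side of the saddle point, with our eyes on Si2, O4 and N6 again. 76% into the stretch of the path in which the bonds change, the electronic energy at B3LYP-D3(BJ)/def2-SVP in the gas phase stands at 6.6 kcal/mol above the minimum at the reactant end of the path; Si2-O4 is 1.77 Å long (bond order 0.66), Si2-N6 is 2.35 Å long (0.19). The point at 76% of that stretch is not the path's end: its energy stands 4.2 kcal/mol above the minimum at the product end of the path. The step carries a reaction energy of 2.4 kcal/mol in electronic energy between the minima at the two ends of the path at B3LYP-D3(BJ)/def2-SVP in the gas phase.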